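Notes to self on this one, groups first, read straight off `CC(=O)/[CH:4]=[N+:2](/C)[O-:6].N#C[C:7](C#N)=[CH2:3]>>CC(=O)[C@H:4]1[N:2](C)[O:6][CH2:3][C:7]1(C#N)C#N`: C4 carries an acetyl group and one hydrogen, N2 carries a methyl group, and C7 carries two cyano groups. The step drawn here, read from left to right, is a 1,3-dipolar cycloaddition of a nitrone to an alkene.

Left side, the nitrone: C4 is double-bonded to N2, N2 bears a formal plus charge, and O6 is bonded to N2 alone and bears a formal minus charge. Left side, the alkene: C7 is double-bonded to C3, and C3 is a methylene end with two hydrogens. Right side: one neutral molecule, a saturated five-membered ring running C4, N2, O6, C3, C7 and back to C4. Two bonds form. C4-C7 is new and joins the carbon with the acetyl group to the carbon with the two cyano groups. O6-C3 is new and joins the oxygen to the methylene end. C4-N2 drops to a single bond, and C7-C3 drops to a single bond. On the right, N2 and O6 have no formal charge, and N2 has three single bonds, to C4, O6 and the methyl carbon. C4 is drawn as a stereocentre with one defined configuration. C7 has four carbon neighbours.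

The comparison is of electronic energies in the gas phase; the geometries come from B3LYP-D3(BJ)/def2-SVP and stay the same at both levels; by reaction energy is meant the difference between the separate, relaxed molecules of the two sides. The reaction energy of this step is -17.7 kcal/mol at B3LYP-D3(BJ)/def2-SVP, -25.1 kcal/mol at ωB97M-V/def2-TZVP; that is a shift of -7.4 kcal/mol. For this class (482 counted steps), the same change of level shifts the reaction energy by -3.8 kcal/mol in the median, by -6.0 kcal/mol to -2.4 kcal/mol in eight of ten; among those counted, this step lies under that span. With a further step of this class in hand, the estimate of the reaction energy at ωB97M-V/def2-TZVP is the value at B3LYP-D3(BJ)/def2-SVP less 3.8 kcal/mol, usually to within 2.2 kcal/mol (how far the span above reaches from its median); what the margin covers is the shift's spread among the counted steps, not the error of either level. Applied to this step, the rule turns -17.7 kcal/mol into -21.5 kcal/mol (less 3.8 kcal/mol); at ωB97M-V/def2-TZVP the calculation gives -25.1 kcal/mol; the difference, 3.6 kcal/mol, is outside the margin.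

How often such an estimate holds was counted on some computed cases of the class; for further cases it may hold less often.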